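`COC(=O)[C:5]1=[C:8](c2ccccc2F)[N:7](C)[C:2](=[O:6])[C:10]1=[O:3]>>COC(=O)[C:5](/[C:8](c1ccccc1F)=[N:7]/C)=[C:10]=[O:3].[C-:2]#[O+:6]`

`COC(=O)[C:5]1=[C:8](OC(C)=O)[N:7](C)[C:2](=[O:6])[C:10]1=[O:3]>>COC(=O)[C:5](/[C:8](OC(C)=O)=[N:7]/C)=[C:10]=[O:3].[C-:2]#[O+:6]`

Read from left to right, both reactions drawn here are of one class: each is a loss of carbon monoxide from a pyrrole-2,3-dione to an imidoylketene.

The one change between the two structures is the group on C8. The 2-fluorophenyl member has a benzene ring there, bound through a ring carbon, with fluorine on the neighbouring ring carbon. The acetoxy member has an acetoxy group there, bound through its oxygen. Everything else is common to both. Each starting material is a five-membered ring made of C5, C8, N7, C2 and C10. N7 carries a methyl group, C2 is a carbonyl carbon with O6, C10 is a carbonyl carbon with O3, and C5 carries the methyl ester group. C5 and C8 share the ring double bond.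

In both reactions two bonds break: N7-C2 and C2-C10. This cuts C2 out of the ring, and it leaves with O6 as carbon monoxide. In the open fragment, N7-C8 rises to a double bond, C5-C8 drops to a single bond, and C10-C5 rises to a double bond; in the carbon monoxide, C2-O6 rises to a triple bond. C8 is bonded to N7, so the changed group sits next to an atom that loses a bond. C8 itself gains and loses no partner, and the group stays on it in the product. The two products of each reaction are carbon monoxide and the imidoylketene, in which C5 still holds the methyl ester group and N7 still holds its methyl group.

The two barriers have the same kind of zero: the reactant at its lowest located minimum; a gap is called only where it is larger than 1.0 kcal/mol; electronic energy and the level B3LYP-D3(BJ)/def2-SVP apply to every barrier here; the geometries come from the gas phase for both media.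

For the 2-fluorophenyl member the barrier in the gas phase is 45.4 kcal/mol, for the acetoxy member it is 42.4 kcal/mol: the two lie 3.0 kcal/mol apart, and the acetoxy member has the lower barrier.

The 2-fluorophenyl member's barrier stands at 48.7 kcal/mol and the acetoxy member's at 45.4 kcal/mol in a conductor-like polarizable continuum model of toluene, a gap of 3.3 kcal/mol with the acetoxy member as the lower.

The change from the gas phase to the conductor-like model of toluene moves the 2-fluorophenyl member's barrier by +3.3 kcal/mol and the acetoxy member's by +3.0 kcal/mol; the gap between the two, counted as the acetoxy member's barrier less the 2-fluorophenyl member's, changes from -3.0 kcal/mol to -3.3 kcal/mol, by 0.3 kcal/mol.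

For the 202 pairs counted in this class, which 139 reactions make up, the sizes of the moves have these medians: 2.7 kcal/mol for a barrier, 0.4 kcal/mol for a gap; for eight of ten gaps the move is 0.9 kcal/mol or less; of the 139 pairs whose gap is called in the gas phase, the order in the conductor-like model of toluene is the same in 134, the reverse in none and too close to call in 5; this pair is among those counted.

With a further pair of the class in view, the gap in the conductor-like model of toluene is usually found within 0.9 kcal/mol of the gap in the gas phase; against a gap's 0.4 kcal/mol, a barrier's own median move is 2.7 kcal/mol: twice as much or more; the 0.9 kcal/mol comes from the spread of the gaps' moves and says nothing of the error of the continuum model.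

With 0.3 kcal/mol, the move of this pair's gap lies within the allowance of 0.9 kcal/mol; and the order stands: the lower barrier is the acetoxy member's in the gas phase and in the conductor-like model of toluene.

How often such an estimate holds was counted on some computed cases of the class; for further cases it may hold less often.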